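Start with what sits on the reacting atoms in `C/[N+:3]([O-:7])=[CH:9]/C1CC1.CC(=O)[C:1]#[CH:8]>>CC(=O)[C:1]1=[CH:8][C@@H:9](C2CC2)[N:3](C)[O:7]1`. As drawn, from left to right, this step is a 1,3-dipolar cycloaddition of a nitrone to an alkyne. The nitrone `C/[N+:3]([O-:7])=[CH:9]/C1CC1` has three reacting atoms in a row: C9, N3 and O7. N3 carries a formal positive charge and a methyl group, O7 carries a formal negative charge and nothing else, and C9, joined to N3 by a double bond, carries one hydrogen and a cyclopropyl group. The alkyne `CC(=O)[C:1]#[CH:8]` brings two reacting atoms, C1 and C8, joined by a triple bond. C8 is the terminal carbon and carries one hydrogen. C1 is the inner carbon and carries an acetyl group, whose carbonyl carbon stands right next to the reacting atom. The methyl group and the acetyl group keep their own bonds as drawn, and so does the three-membered ring on C9. Two bonds form. The new bond C9-C8 links the carbon of the nitrone to the terminal carbon of the alkyne. The new bond O7-C1 links the oxygen of the nitrone to the carbon that bears the acetyl group. C9-N3 drops to a single bond, and C8-C1 drops to a double bond. At the saddle point the reacting atoms C1, C8, C9, N3 and O7 form a ring of five atoms. The product `CC(=O)[C:1]1=[CH:8][C@@H:9](C2CC2)[N:3](C)[O:7]1` holds a new five-membered ring with a double bond between C1 and C8. C1 bears the acetyl group and O7, C9 is now a stereocentre with its hydrogen and cyclopropyl group, and N3 is neutral with its methyl group. Counted from the separated molecules: electronic energies, gas phase, geometries from B3LYP-D3(BJ)/def2-SVP throughout. Between B3LYP-D3(BJ)/def2-SVP and ωB97M-V/def2-TZVP this step's barrier moves by +5.9 kcal/mol: from 2.9 kcal/mol to 8.8 kcal/mol. The 194 steps of its class computed alike show +4.8 kcal/mol in the median for that change, eight of ten between +3.5 kcal/mol and +5.6 kcal/mol: this step lies over the upper end of that span. Add the class's median to a barrier at B3LYP-D3(BJ)/def2-SVP: in eight of ten or more of these steps the sum lay within 1.3 kcal/mol of the barrier at ωB97M-V/def2-TZVP; on a next step of the class allow for as much. This step's own sum, 7.7 kcal/mol, misses its barrier at ωB97M-V/def2-TZVP by 1.1 kcal/mol: within the allowance.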